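`C/[N:6]=[CH:1]/[CH:4]=[C:2](/c1cccc([N+](=O)[O-])c1)[CH3:8]>>C[NH:6]/[CH:1]=[CH:4]\[C:2](c1cccc([N+](=O)[O-])c1)=[CH2:8]`

`C/[N:6]=[CH:1]/[CH:4]=[C:2](/[N+](=O)[O-])[CH3:8]>>C[NH:6]/[CH:1]=[CH:4]\[C:2]([N+](=O)[O-])=[CH2:8]`

The pair shown is made of two reactions of a single class: each time, from left to right as drawn, a [1,5] sigmatropic shift of hydrogen from a methyl group, cis to the imine carbon and facing the lone pair of nitrogen, to the nitrogen of a 1-azadiene, giving a dienamine.

One group separates the two reactions: on C2, the 3-nitrophenyl member carries a 3-nitrophenyl ring and the nitro member carries a nitro group. The left-hand side of each reaction is the azadiene. Its chain runs N6, C1, C4, C2, with a methyl group on N6, and C8 is a methyl carbon on C2 that carries H8. The right-hand side of each reaction is the dienamine, made of the same atoms, with N6 as an amine nitrogen and C8 as a methylene end.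

The bond changes are the same in the two members. The right-hand side has an N6-H8 bond that the left-hand side lacks, and the C8-H8 bond is gone. C8-C2 rises to a double bond. C4-C1 rises to a double bond. C2-C4 drops to a single bond. C1-N6 drops to a single bond.

The changed group stands on C2 on each side, and C2 is itself an atom whose bonds change. Its double bond is to C4 on the left-hand side and to C8 on the right-hand side. In the nitro member, the nitrogen of the nitro group is bonded straight to C2. In the 3-nitrophenyl member, a ring carbon is bonded to C2, and the nitro group sits on that ring at the meta position, two ring bonds from this carbon.

What is compared throughout is the electronic reaction energy at B3LYP-D3(BJ)/def2-SVP; either member's reaction energy is a difference between the reactant and the product, each at its lowest located minimum: right-hand side less left-hand side; reaction energies are ranked with their signs, the more negative being the lower, and not ranked at 1.0 kcal/mol or less apart; structures are not part of the comparison: reactants and products are the gas-phase ones in both media.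

The reaction energies in the gas phase are 2.0 kcal/mol (the 3-nitrophenyl member) and 2.7 kcal/mol (the nitro member): a difference of 0.7 kcal/mol, too close to call.

In a conductor-like polarizable continuum model of toluene the reaction energy of the 3-nitrophenyl member is 1.6 kcal/mol and that of the nitro member 3.5 kcal/mol; the 3-nitrophenyl member's reaction energy is the lower of the two, by 1.9 kcal/mol.

The difference, the nitro member's reaction energy less the 3-nitrophenyl member's, is what a formal exchange would cost or give: the nitro member's reaction forwards together with the 3-nitrophenyl member's backwards.

As the medium changes, the 3-nitrophenyl member's reaction energy shifts by -0.4 kcal/mol, the nitro member's by +0.8 kcal/mol; that takes the difference from +0.7 kcal/mol to +1.9 kcal/mol: a change of 1.2 kcal/mol.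

From 120 reactions of this class 146 pairs were formed and counted: 0.5 kcal/mol is the median size of a difference's change, 0.4 kcal/mol that of a reaction energy's shift; in eight pairs out of ten the change is 0.9 kcal/mol or less; for the 95 pairs that can be ranked in the gas phase, the ranking in the conductor-like model of toluene is the same in 87, reversed in none and too close to call in 8; this pair was itself counted for the class.

For a pair of the class that was not counted, estimate the difference in the conductor-like model of toluene by the one in the gas phase; eight times out of ten the two lie within 0.9 kcal/mol; of the 95 ranked pairs the ranking survives in 87; for a single reaction energy the median shift, 0.4 kcal/mol, is not above the 0.5 kcal/mol by which a difference changes; the counts compare one setting with the other and give no verdict on the continuum model.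

Held against that rule, this pair's difference changes by 1.2 kcal/mol, outside the rule's 0.9 kcal/mol; in the gas phase no lower member can be named, while in the conductor-like model of toluene the 3-nitrophenyl member lies lower.

How often such an estimate holds was counted on some computed cases of the class; for further cases it may hold less often.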